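Look at the groups on `C[N:8]1[CH2:5][C@@:7](C)(c2cccc(F)c2)[C:4]1=O`. The ring is four-membered, with one nitrogen and three carbons. N8 bears a methyl group and is bonded to the carbonyl carbon C4, an amide inside the ring. On its other side C4 is joined to C7, a quaternary stereocentre bearing a methyl group and a meta-fluorophenyl ring. C5 is a methylene group between C7 and N8. The reaction as drawn: `C[N:8]1[CH2:5][C@@:7](C)(c2cccc(F)c2)[C:4]1=O>>C[N:8]=[C:4]=O.C[C:7](c1cccc(F)c1)=[CH2:5]`. As drawn, from left to right, this step is a [2+2] cycloreversion of a beta-lactam to an alkene and an isocyanate. The two bonds that break are C7-C4 and C5-N8, which stand opposite each other in the ring, and the one molecule becomes two. N8-C4 rises to a double bond in the isocyanate `C[N:8]=[C:4]=O`, where C4 now bears two double bonds, one to N8 and one to oxygen. C7-C5 rises to a double bond in the alkene `[CH2:5]=[C:7](C)c1cccc(F)c1`. C5 is now a terminal methylene end, and C7 is a stereocentre no longer. Harmonic frequencies, geometries and energies all come from B3LYP-D3(BJ)/def2-SVP, gas phase; both barriers are heights above the reactant at its lowest located minimum; throughout this class one molecule passes through the saddle point. The energy that vibrations keep at absolute zero, the zero-point energy, differs between starting point and saddle point: that difference is added to the electronic barrier. On this step a correction of -3.2 kcal/mol links the electronic barrier, 58.4 kcal/mol, to the barrier with zero-point energy, 55.2 kcal/mol. -3.3 kcal/mol is the median correction over 46 of the class's steps, and -3.5 kcal/mol to -2.5 kcal/mol holds four in five of them; the step told here lies inside that range. For a further step of the class: its electronic barrier less 3.3 kcal/mol, margin 0.8 kcal/mol: enough in at least four of five counted steps. Applied here the rule yields 55.1 kcal/mol, the calculation 55.2 kcal/mol; that leaves 0.1 kcal/mol, which is inside the margin.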